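Student: When these two molecules join into the bicyclic peroxide, where on the path does the transition state sit, and what do the two new bonds look like there?

Tutor: Let us begin at the reactant end, with both molecules still whole. One partner is `[CH2:4]=[O+:9][O-:5]`, a chain of three atoms: the methylene carbon C4, the central oxygen O9 with a formal positive charge, and the terminal oxygen O5 with a formal negative charge. The other is `C[C:1]1=[CH:2]CCCC1=O`, a six-membered ring holding a ketone and, next to it, the double bond C1-C2. C1 carries the methyl group and is attached to the carbonyl carbon; C2 carries a hydrogen atom.

Now compare this with the product `C[C@@:1]12C(=O)CCC[C@@H:2]1[O:5][O:9][CH2:4]2`. C4-C1 forms and O5-C2 forms, so a five-membered ring made of C1, C2, O5, O9 and C4 is closed onto the six-membered one. C4-O9 drops to a single bond, and C1-C2 drops to a single bond as well. The oxygen-oxygen link stays in place and ends up as the peroxide bond of the new ring. The calculated path runs through a transition state of exo shape.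

That leaves three things open. How many stages does the bond change take? Where in that stretch does the transition state lie? How high is the barrier, and where does the energy stand once the ring is closed?

Two conventions are needed beforehand. On the one hand, bond orders are Wiberg bond orders in the IAO basis. On the other, unless something else is named, an energy here is an electronic energy at B3LYP-D3(BJ)/def2-SVP in the gas phase, and a barrier is counted from the complex of the two partners.

On the number of stages, along the path the bonds change in one stage. As to the place of the saddle point, the transition state lies at 23% of the stretch of the path in which the bonds change, and judged by how far the bond changes have come, the transition state is early.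

Go to that place and look at the two gaps between the partners, carbon to carbon and oxygen to carbon. In the computed path, 23% into the stretch of the path in which the bonds change, the electronic energy at B3LYP-D3(BJ)/def2-SVP in the gas phase stands at 1.1 kcal/mol above the complex of the two partners; C4-C1 is 2.44 Å long (bond order 0.19), O5-C2 is 2.38 Å long (0.20). How do the two new bonds compare there? By the bond orders, at the transition state, C4-C1 and O5-C2 are about equally far along.

How high is the climb, then? For this step the calculation gives a 1.1 kcal/mol barrier in electronic energy above the complex of the two partners at B3LYP-D3(BJ)/def2-SVP in the gas phase. A single-point energy on the same geometries yields a 2.6 kcal/mol barrier in electronic energy above the complex of the two partners at ωB97M-V/def2-TZVP//B3LYP-D3(BJ)/def2-SVP in the gas phase.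

What remains is the product end of the stretch. Look again at the same two contacts, which are now ring bonds of the peroxide, and at the energy: 100% into the stretch of the path in which the bonds change, the electronic energy at B3LYP-D3(BJ)/def2-SVP in the gas phase stands at 43.6 kcal/mol below the complex of the two partners; C4-C1 is 1.58 Å long (bond order 0.92), O5-C2 is 1.56 Å long (0.88).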